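Notes to self on the thienyl diene and its dicyano partner. Read the drawing before anything else. The diene is `c1csc(/[CH:2]=[CH:6]/[CH:1]=[CH2:9])c1`. Its four-carbon chain runs C2, C6, C1, C9, with double bonds at C2-C6 and C1-C9. The thienyl ring sits directly on C2, and C9 is a bare methylene end. The dienophile is `N#C[C:8](C#N)=[CH2:3]`. Both cyano groups sit on C8, and C3 is a bare methylene end.

Each end of the diene can meet either carbon of the partner, and that gives the fork. Both ways close a ring of six carbons. The meta path is drawn `c1csc(/[CH:2]=[CH:6]/[CH:1]=[CH2:9])c1.N#C[C:8](C#N)=[CH2:3]>>N#C[C:8]1(C#N)[CH2:9][CH:1]=[CH:6][C@H:2](c2cccs2)[CH2:3]1`. Here C9-C8 forms and C2-C3 forms. In that product C3 lies between the thienyl-bearing carbon and the dicyano carbon. The ortho path is drawn `c1csc(/[CH:2]=[CH:6]/[CH:1]=[CH2:9])c1.N#C[C:8](C#N)=[CH2:3]>>N#C[C:8]1(C#N)[C@@H:2](c2cccs2)[CH:6]=[CH:1][CH2:9][CH2:3]1`. Here C9-C3 forms and C2-C8 forms. In that product the thienyl-bearing carbon and the dicyano carbon are direct neighbours. The remaining bookkeeping is shared: C1-C6 rises to a double bond, while C9-C1, C6-C2 and C8-C3 each drop to a single bond.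

What would one guess from the structures alone? The forecaster reasoned that the thienyl ring would donate into the diene and enlarge the frontier orbital at C9. It reasoned that C3 would be the electrophilic end of the partner. The forecaster expected that the advanced bond would join C3 to the diene end leaving the best stabilised cationic remainder. With C9 binding C3, positive charge would sit on an allyl fragment ending at C2 and would spread into the thienyl ring. With C2 binding C3, the charge would end at an unsubstituted methylene and would gain nothing from the ring. The forecaster thought that the largest coefficient at C9 should pair with the largest coefficient at C3. The forecaster expected that the ortho path would have the lower barrier and guessed a definite size for the gap.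

The setting, unless another is named: electronic energy, ωB97M-V/def2-TZVP//B3LYP-D3(BJ)/def2-SVP, the gas phase, with a barrier measured from the separated molecules. The blind forecast that the ortho path would have the lower barrier holds: the barrier in electronic energy above the separated molecules at ωB97M-V/def2-TZVP//B3LYP-D3(BJ)/def2-SVP in the gas phase on the ortho path, 8.1 kcal/mol, is lower than that on the meta path, 14.6 kcal/mol. On the size of the gap, the blind forecast of 4.0 kcal/mol for the gap by which the ortho path would lie below the other, both barriers taken in electronic energy above the separated molecules at ωB97M-V/def2-TZVP//B3LYP-D3(BJ)/def2-SVP in the gas phase, came out 2.5 kcal/mol too small.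

Now the saddle points themselves. On both paths the reacting atoms form a ring of six atoms at the transition state. By bond order is meant the Wiberg bond order in the IAO basis, at B3LYP-D3(BJ)/def2-SVP.

Take the meta path. The optimised structure has C9-C8 at 2.37 Å and C2-C3 at 2.07 Å at the meta transition state. For the two new bonds, at the meta transition state, C9-C8 is less advanced than C2-C3.

Now the ortho path. Its saddle point shows C9-C3 at 2.08 Å and C2-C8 at 2.85 Å at the ortho transition state. Comparing progress there, at the ortho transition state, C9-C3 is further along than C2-C8.

Time for the verdict on the two paths. In the calculation, the ortho path is favoured over the meta path, of the paths computed. The barrier in electronic energy above the separated molecules at ωB97M-V/def2-TZVP//B3LYP-D3(BJ)/def2-SVP in the gas phase of the ortho path lies 6.5 kcal/mol below that of the meta path.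

One more pair of barriers comes from the geometry optimisations themselves. The barrier in electronic energy above the separated molecules at B3LYP-D3(BJ)/def2-SVP in the gas phase on the meta path, 10.0 kcal/mol, is higher than that on the ortho path, -0.4 kcal/mol.

What about the two products? The reaction energy in electronic energy between the separate, relaxed molecules of the two sides at ωB97M-V/def2-TZVP//B3LYP-D3(BJ)/def2-SVP in the gas phase on the meta path, -43.2 kcal/mol, and that on the ortho path, -43.3 kcal/mol, are about the same.

Where do the two saddle points sit along their paths? The transition state is early in both paths.

How evenly do the two new bonds grow on each path? The synchronicity at the meta transition state, 0.77, is larger than that at the ortho transition state, 0.37.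

And how much of the bond change has happened at each saddle point? The mean share of their change in bond order that the two forming bonds have made at the ortho transition state, 26%, is smaller than that at the meta transition state, 39%.

Does the share of bond-order change at the transition state go along with the barrier here?

In this pair the lower barrier in electronic energy above the separated molecules at ωB97M-V/def2-TZVP//B3LYP-D3(BJ)/def2-SVP in the gas phase goes with the smaller mean share of their change in bond order that the two forming bonds have made at the transition state.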